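The bonds to be made and changed lie between the labelled atoms of `C[C:5]#[N+:6][S-:8].CC[C:1](C1CC1)=[O:7]>>CC[C@@:1]1(C2CC2)[S:8][N:6]=[C:5](C)[O:7]1`. The step drawn here, read from left to right, is a 1,3-dipolar cycloaddition of a nitrile sulfide to a carbonyl group.

Two bonds form: C5-O7 joins the nitrile carbon to the carbonyl oxygen, and S8-C1 joins the terminal sulfur to the carbonyl carbon. On the left stand two separate molecules. One is `C[C:5]#[N+:6][S-:8]`, a chain of C5, N6 and S8 with a methyl group at C5; as drawn, C5-N6 is a triple bond, N6 carries a formal positive charge and S8 a formal negative charge. The other is the ketone `CC[C:1](C1CC1)=[O:7]`, in which C1 carries an ethyl group and a cyclopropyl ring and is doubly bonded to O7. On the right stands one molecule, `CC[C@@:1]1(C2CC2)[S:8][N:6]=[C:5](C)[O:7]1`. Its drawing contains a five-membered ring of one oxygen, one sulfur, one nitrogen and two carbons. In the same step, C5-N6 drops to a double bond and O7-C1 drops to a single bond. Neither N6 nor S8 carries a formal charge in the product. C1 is a stereocentre there: its four substituents all differ, and the drawing gives one configuration.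

The level is B3LYP-D3(BJ)/def2-SVP in the gas phase, for geometries and harmonic frequencies too; the class is one in which two molecules become one; for both reaction energies the reactant side's energy is taken off the product side's: a difference between the separate, relaxed molecules of the two sides; free energies are for ideal gases at 298.15 K, each species at 1 atm. The correction of this step is +16.6 kcal/mol: its reaction energy is -29.2 kcal/mol in electronic energy and -12.6 kcal/mol in free energy. The entropy term alone comes to +14.5 kcal/mol: the product is one molecule where two moved and turned freely, and that motion is now vibration; zero-point energy and thermal enthalpy make up the other +2.1 kcal/mol of the correction. Across all classes, over 22,021 computed steps in which two molecules become one (none larger than 28 non-hydrogen atoms), the middle one of the corrections is +18.1 kcal/mol; four in five stay between +16.1 kcal/mol and +19.7 kcal/mol; a step of an unknown class can go by this: add 18.1 kcal/mol to its electronic reaction energy, give or take 2.0 kcal/mol. That margin comes from the classes counted, most of them cycloadditions, and does not hold for every class: many steps that join two molecules add only about 15 kcal/mol. In this class by itself 63 steps are counted: a median correction of +17.1 kcal/mol, with four in five from +15.7 kcal/mol to +18.1 kcal/mol; the step told here stands inside that range. To estimate the reaction energy in free energy of a further step of this class, add 17.1 kcal/mol to its electronic reaction energy and allow 1.4 kcal/mol (how far that range reaches from its median); the two margins come from how far the corrections scatter; the error of the level itself is in neither. For this step the coarser estimate is -11.1 kcal/mol, the computed value -12.6 kcal/mol: 1.5 kcal/mol away, inside the coarser rule's margin of 2.0 kcal/mol. With the class's median instead, -29.2 kcal/mol plus 17.1 kcal/mol makes -12.1 kcal/mol, 0.5 kcal/mol away from the computed -12.6 kcal/mol, inside the class's margin of 1.4 kcal/mol; of the two the class's rule lands nearer.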